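Reactant end of the path: nothing has started to change yet, and there are two ketene molecules, `CC[CH:8]=[C:5]=O` and `COC=[C:3]=[O:7]`. The whole step as drawn is `CC[CH:8]=[C:5]=O.COC=[C:3]=[O:7]>>CC[C@H:8]1[C:5](=O)[O:7]/[C:3]1=C/OC`. As drawn, from left to right, this step is a [2+2] cycloaddition of two ketenes to a 4-alkylidene beta-lactone (the diketene type).

Notes for later, reading the structures atom by atom. In the ketene with the ethyl group, C8 is the end carbon: it carries the ethyl group and one hydrogen, and it is double-bonded to C5. C5 is the central carbon of that ketene, with two double bonds, one to C8 and one to an oxygen that has no label. In the other ketene, C3 is the central carbon, double-bonded to O7 on one side and to an unlabelled carbon on the other. That unlabelled carbon bears one hydrogen and a methoxy group. So the ethyl group sits directly on a reacting atom, and the methoxy group sits one carbon away from C3.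

Now the changes. C8-C3 forms, a new carbon-carbon bond from the end carbon of the ethyl ketene to the central carbon of the methoxy ketene. C5-O7 forms, a new bond from the central carbon of the ethyl ketene to the oxygen of the methoxy ketene. C8-C5 drops to a single bond. C3-O7 drops to a single bond. Two bonds form, and no bond breaks outright.

The product has a four-membered ring. Going round it, the members are C8, C5, O7 and C3. C8 is now a saturated ring carbon that still holds its ethyl group and its hydrogen, and it is a stereocentre as drawn. C5 keeps its unlabelled oxygen as a carbonyl group, and with O7 it makes the ester link of the ring. C3 keeps its double bond to the carbon with the methoxy group, and that carbon now stands outside the ring.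

Counted from the complex of the two partners, the energies are electronic, at B3LYP-D3(BJ)/def2-SVP in the gas phase; how far a bond has come is measured by the share made of its change in Wiberg bond order from end to end of the path. 16.1 kcal/mol up to the saddle point, -34.3 kcal/mol from end to end of the path. The saddle point has C8-C3 at 1.71 Å (bond order 0.65) and C5-O7 at 2.50 Å (bond order 0.12). There the two forming bonds have come 39% of their way on the mean; in its class, 251 steps computed alike, the median is 33% and eight of ten lie between 26% and 44%: this step lies inside that span. Of these steps the half with a reaction energy of -30.8 kcal/mol or under has its saddle points at a median of 28%, the other half at 39%: in this class the bonds have come less far at the saddle points of the more downhill steps; this step is of the more downhill half. Three classes, computed alike and ordered by their median reaction energies, each with that median and, behind it, the median of how far the bonds have come at its saddle points: 166 steps of the kind an intramolecular Diels-Alder reaction: -36.3 kcal/mol, 35%; this step's own class, 251 steps: -30.8 kcal/mol, 33%; 152 steps of the kind a [1,5]-sigmatropic shift of a silyl group around a cyclopentadiene ring: +1.4 kcal/mol, 51%. Of every 100 steps of this step's class 97 have the bond in C8-C3's place further along at the saddle point, 0 the one in C5-O7's place, and in 3 the two are level or no call can be made; in this step C8-C3 is the further along. Within 11 points of the median of this step's class: there lie eight of ten or more of its steps, and so much a next step of the class has to allow for; less far the more downhill that next step is.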